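The forecaster thought of one cyclic, concerted movement with no charged intermediates on seeing `C[C:9](=[O:5])[O:4][CH2:3][CH2:6]C1CCC1>>C[C:9]([OH:5])=[O:4].C1CC([CH:6]=[CH2:3])C1`. The step drawn here, read from left to right, is an ester pyrolysis (syn elimination of an acid from a carboxylic or carbonic ester). What can be read off the drawing comes next. C3 is a methylene carbon bound to O4, and C6 carries H6 and a four-membered carbon ring. H6-O5 forms, H6-C6 and C3-O4 break, C6-C3 rises to a double bond, O4-C9 rises to a double bond and C9-O5 drops to a single bond. Two questions stand open at this point: what this movement costs and what its transition state looks like.

The forecaster reasoned that stretching C3-O4 and moving H6 would set the price. It reasoned that the growing double bond between C3 and C6 would pay part of it back. The forecaster argued that the cyclobutyl group on C6 would stabilise slight positive character developing there, but it mistook the site: in an ester pyrolysis that character develops on C3, the carbon losing the oxygen. It expected a barrier a little lower than that of an unsubstituted ethyl ester. The forecaster judged simple acetates to be the scale for its figure. C3-O4 should be stretched beyond a normal single bond at the transition state. H6-C6 should be lengthened, with H6 roughly midway to O5. The forecaster concluded that the transition state would be central, because both breaking bonds should be past their midpoints and the products only partly formed.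

Each of those claims needs a number. Is there one saddle point between the ester and its two products? The path runs in one stage, and the saddle point has a single imaginary frequency of 1348i cm-1. Which atoms move in that mode? H6-O5 makes up 50% of the stretching of the three forming and breaking bonds in the imaginary mode, and H6-C6 makes up 49% of the stretching of the three forming and breaking bonds in the imaginary mode. The remaining bond is the carbon-oxygen one: C3-O4 makes up 1% of the stretching of the three forming and breaking bonds in the imaginary mode.

How far has H6 travelled from C6? The path runs from H6-C6 measuring 1.10 Å at the reactant end of the path to H6-C6 measuring 1.32 Å at the transition state. The forecast of 1.36 Å for H6-C6 is 0.04 Å longer than the calculated value and counts as a hit. What about the receiving side? The optimised structure has H6-O5 measuring 1.31 Å, and the path ends with H6-O5 measuring 0.98 Å at the product end of the path.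

And the bond to the leaving oxygen? Here the optimised structures give C3-O4 measuring 1.44 Å at the reactant end of the path and then C3-O4 measuring 1.98 Å at the transition state. The forecast of 2.02 Å for C3-O4 is 0.04 Å longer than the calculated value and counts as a hit. In the ring of six reacting atoms, the calculation has an angle H6-C6-C3-O4 of -10° at the transition state.

A distance cannot say how much bonding remains, so a second measure has to be brought in. The bond orders are of Wiberg's kind, in the IAO basis and the charges are IAO charges, at B3LYP-D3(BJ)/def2-SVP. The two breaking bonds keep an H6-C6 bond order of 0.46 at the transition state and a C3-O4 bond order of 0.38, and the forming one has an H6-O5 bond order of 0.36. What of the three bonds between heavy atoms? The saddle point shows a C6-C3 bond order of 1.36, an O4-C9 bond order of 1.46 and a C9-O5 bond order of 1.42.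

How far along is each reacting bond? H6-O5 stands at 46% of its change in bond order, H6-C6 stands at 53% of its change in bond order and C3-O4 stands at 58% of its change in bond order. At the transition state, C3-O4 and H6-C6 are about equally far along. The three forming and breaking bonds have made 52% of their change in bond order on average at the transition state. On the look of the saddle point, the blind forecast that the transition state would be central holds: this is a central transition state.

What remains is the cost, and for that the terms have to be fixed. The level is PBE0-D3(BJ)/def2-TZVP//B3LYP-D3(BJ)/def2-SVP in the gas phase and the energies are given in free energy (harmonic, 1 atm), unless something else is named; a barrier is counted from the minimum at the reactant end of the path. Between the two ends of the path, the calculation has a 7.5 kcal/mol reaction energy in free energy (harmonic, 1 atm) between the minima at the two ends of the path at PBE0-D3(BJ)/def2-TZVP//B3LYP-D3(BJ)/def2-SVP in the gas phase. For the climb from the ester, it gives a 44.3 kcal/mol barrier in free energy (harmonic, 1 atm) above the minimum at the reactant end of the path at PBE0-D3(BJ)/def2-TZVP//B3LYP-D3(BJ)/def2-SVP in the gas phase. The blind forecast of 42.0 kcal/mol for the barrier in free energy (harmonic, 1 atm) above the minimum at the reactant end of the path at PBE0-D3(BJ)/def2-TZVP//B3LYP-D3(BJ)/def2-SVP in the gas phase lies 2.3 kcal/mol under the calculated value.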